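Student: When someone quotes "the barrier" for this cycloaddition, which number do they mean?

Tutor: Let us begin with the structures. The diene `[CH2:6]=[CH:3]/[CH:1]=[CH:8]/F` carries a fluorine on its end carbon C8, while the other end, C6, is a plain methylene. In the alkene `[CH2:4]=[CH:7]C(N)=O` the amide group sits on C7, and C4 is the methylene end. Two bonds form: C6-C7 closes and C8-C4 closes. C3-C1 rises to a double bond, and each of C6-C3, C1-C8 and C7-C4 drops to a single bond. The product `NC(=O)[C@H:7]1[CH2:6][CH:3]=[CH:1][C@H:8](F)[CH2:4]1` is a cyclohexene in which C4 lies between the fluorinated carbon and the carbon with the amide. At the saddle point the reacting atoms form a ring of six, with the diene s-cis and the approach exo.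

Somebody with only these drawings made a forecast. The forecaster reasoned that the carbonyl draws density from C4 and that fluorine leaves C6 as the nucleophilic end of the diene. It reasoned that the best pairing would join C6 to C4, so that the pairing drawn here should be the mismatched one. Together with the exo approach, this mismatch was expected to put the barrier above that of a plain diene with an activated alkene. For the reaction energy, the forecaster argued that two pi bonds are traded for two sigma bonds, and it expected a strongly downhill step.

Now to energies, and to their convention: barriers are counted from the separated molecules; unless something else is named they are given in electronic energy, in the gas phase, at ωB97M-V/def2-TZVP//B3LYP-D3(BJ)/def2-SVP. With that zero the saddle point stands for a barrier of 16.8 kcal/mol in electronic energy above the separated molecules at ωB97M-V/def2-TZVP//B3LYP-D3(BJ)/def2-SVP in the gas phase. On the height of the climb, the blind forecast of 21.0 kcal/mol for the barrier in electronic energy above the separated molecules at ωB97M-V/def2-TZVP//B3LYP-D3(BJ)/def2-SVP in the gas phase came out 4.2 kcal/mol too high. The whole step has a reaction energy in electronic energy between the separate, relaxed molecules of the two sides at ωB97M-V/def2-TZVP//B3LYP-D3(BJ)/def2-SVP in the gas phase that comes to -49.5 kcal/mol. The blind forecast of -37.0 kcal/mol for the reaction energy in electronic energy between the separate, relaxed molecules of the two sides at ωB97M-V/def2-TZVP//B3LYP-D3(BJ)/def2-SVP in the gas phase came out 12.5 kcal/mol too high.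

From where else can the climb to this saddle point be counted? For the other starting point the calculation finds a barrier of 19.2 kcal/mol in electronic energy above the complex of the two partners at ωB97M-V/def2-TZVP//B3LYP-D3(BJ)/def2-SVP in the gas phase.

Then there is the level of theory, which can be changed while the geometries are kept: on the geometries optimised at B3LYP-D3(BJ)/def2-SVP, the saddle point's and those of the minima on both sides, the barrier in electronic energy above the separated molecules in the gas phase comes to 10.4 kcal/mol at B3LYP-D3(BJ)/def2-SVP, 13.9 kcal/mol at M06-2X/6-311+G(d,p), 15.4 kcal/mol at M06-2X/def2-TZVP, 14.3 kcal/mol at ωB97X-D/def2-SVP and 16.8 kcal/mol at ωB97M-V/def2-TZVP. Each of the others can be set beside the geometry's own level. To take them in turn, set against B3LYP-D3(BJ)/def2-SVP, M06-2X/6-311+G(d,p)//B3LYP-D3(BJ)/def2-SVP raises the barrier, counted from the separated molecules, by 3.5 kcal/mol, both in electronic energy in the gas phase. With the other basis set of that functional, set against B3LYP-D3(BJ)/def2-SVP, M06-2X/def2-TZVP//B3LYP-D3(BJ)/def2-SVP raises the barrier, counted from the separated molecules, by 5.0 kcal/mol, both in electronic energy in the gas phase. Finally, set against B3LYP-D3(BJ)/def2-SVP, ωB97X-D/def2-SVP//B3LYP-D3(BJ)/def2-SVP raises the barrier, counted from the separated molecules, by 3.9 kcal/mol, both in electronic energy in the gas phase.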